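What barrier does the step drawn here have in each of two kinds of calculation on one set of geometries, where does it stand among the steps of its class, and what allowance does that give for a next step of the class?

In `C[C:6](C)=[C:8](N)/[N:2]=[CH:4]\N>>C[C:6]1(C)[C:8](N)=[N:2][CH:4]1N`, two methyl groups sit on C6, an amino group sits on C8, and an amino group and a hydrogen sit on C4, while N2 carries no group of its own and stands between C8 and C4. The class of this step gathers steps that start from one molecule, drawn from a public data set and recomputed alike, in each of which, as here, a carbon-carbon bond forms, a carbon-nitrogen single bond becomes a double bond, a carbon-carbon double bond becomes a single bond and a carbon-nitrogen double bond becomes a single bond. The sorting looks at the changing bonds and at which of them share an atom, at nothing beyond in the molecule; the members hold up to 10 non-hydrogen atoms.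

The reactant `C[C:6](C)=[C:8](N)/[N:2]=[CH:4]\N` is an open chain running C6, C8, N2, C4, with a double bond between C6 and C8, a double bond between N2 and C4, and a single bond between C8 and N2. The two ends of this chain, C6 and C4, are the atoms that meet, and C6-C4 forms. C8-C6 drops to a single bond, C4-N2 drops to a single bond, and C8-N2 rises to a double bond. The product `C[C:6]1(C)[C:8](N)=[N:2][CH:4]1N` is a four-membered ring with one double bond, and in it C6 and C4 are saturated ring carbons, C6 bearing two methyl groups and C4 an amino group and a hydrogen.

Barriers from the minimum at the reactant end of the path, in electronic energy, in the gas phase, on geometries optimised at B3LYP-D3(BJ)/def2-SVP. This step's barrier reads 43.8 kcal/mol at B3LYP/def2-SVP and 43.9 kcal/mol at B3LYP-D3(BJ)/def2-SVP, a move by +0.1 kcal/mol. Its class, 289 steps computed alike, has a median of -0.3 kcal/mol for that change, with eight of ten from -0.8 kcal/mol to +0.1 kcal/mol: this step lies at the upper edge of that span. In the median the class hardly moves, by -0.3 kcal/mol: what matters is the allowance; take the barrier at B3LYP/def2-SVP of a next step computed alike and add the median of its class; the barrier at B3LYP-D3(BJ)/def2-SVP should lie within 0.5 kcal/mol of that: eight of ten or more of the counted steps lay inside. With nothing added this step's barriers at B3LYP/def2-SVP and at B3LYP-D3(BJ)/def2-SVP lie 0.1 kcal/mol apart; adding the median gives 43.5 kcal/mol and leaves 0.4 kcal/mol: within the allowance; here the barrier at B3LYP/def2-SVP taken as it is lies nearer than the sum. This step is itself among the 289 steps counted.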